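`C/[CH:4]=[N+:6](/C)[O-:8].FC[C:1]#[CH:7]>>C[C@@H:4]1[N:6](C)[O:8][C:1](CF)=[CH:7]1`

`C/[CH:4]=[N+:6](/C)[O-:8].CCOC[C:1]#[CH:7]>>CCOC[C:1]1=[CH:7][C@@H:4](C)[N:6](C)[O:8]1`

One class holds both reactions shown: taken from left to right as drawn, either one is a 1,3-dipolar cycloaddition of a nitrone to an alkyne.

Swap the fluorine of the fluoro member for an ethoxy group and you have the ethoxy member; that is the one change between the two drawings, apart from the handedness drawn at C4 in the products, which is arbitrary, as each reaction gives both enantiomers. On the left-hand side of each reaction stand two molecules: the same nitrone, with C4 joined to N6 by a double bond and O8 on N6, and a terminal alkyne with a triple bond between C1 and C7. On the right-hand side stands one molecule, a five-membered ring of C4, N6, O8, C1 and C7. In both members two bonds form, C4-C7 and O8-C1, and these are the bonds the left-hand side lacks. C4-N6 drops to a single bond. C7-C1 is a double bond on the right-hand side, and the formal charges on N6 and O8 are gone. The changed group sits on a methylene carbon, and on the left-hand side that carbon is bonded to the alkyne carbon C1. On the right-hand side the same methylene carbon is bonded to C1 in the ring. On both sides the group is one atom removed from C1, with the methylene carbon between them.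

The structures of reactants and products were optimised once, at B3LYP-D3(BJ)/def2-SVP, and both levels use them; two reaction energies within 1.0 kcal/mol of each other are too close to call; otherwise the more negative one is named as the lower; for both members the reaction energy is taken between the separate, relaxed molecules of the two sides, right-hand side less left-hand side; what is compared throughout is the electronic reaction energy in the gas phase.

At M06-2X/def2-TZVP the fluoro member shows a reaction energy of -48.6 kcal/mol, the ethoxy member one of -46.8 kcal/mol, so that the fluoro member lies 1.8 kcal/mol lower.

The reaction energies at ωB97M-V/def2-TZVP are -51.0 kcal/mol (the fluoro member) and -49.5 kcal/mol (the ethoxy member): the fluoro member is lower in reaction energy by 1.5 kcal/mol.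

On paper, the ethoxy member's reaction forwards and the fluoro member's backwards add up to an exchange, whose energy is the ethoxy member's reaction energy less the fluoro member's.

Putting ωB97M-V/def2-TZVP in place of M06-2X/def2-TZVP shifts the fluoro member's reaction energy by -2.4 kcal/mol and the ethoxy member's by -2.7 kcal/mol: the difference goes from +1.8 kcal/mol to +1.5 kcal/mol, a change of 0.3 kcal/mol.

For 474 counted pairs from 451 reactions of the class, a pair's difference changes by a median of 0.3 kcal/mol, against 2.8 kcal/mol for a reaction energy alone, both as sizes; in eight pairs out of ten the change is 0.6 kcal/mol or less; a lower member can be named at M06-2X/def2-TZVP in 319 pairs: at ωB97M-V/def2-TZVP the same member is lower in 298, the other in none, and the call is too close in 21; the pairs counted for the class include this pair.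

On a further pair from this class, carry the difference at M06-2X/def2-TZVP over unchanged; eight times out of ten the difference at ωB97M-V/def2-TZVP lies within 0.6 kcal/mol of that; the ranking is kept in 298 of 319 ranked pairs; for a single reaction energy the median shift is 2.8 kcal/mol: at least twice a difference's 0.3 kcal/mol; the accuracy of either level is not what these counts test.

Carried over unchanged, this pair's difference would be off by 0.3 kcal/mol, within the 0.6 kcal/mol allowed; and the fluoro member keeps the lower reaction energy from M06-2X/def2-TZVP to ωB97M-V/def2-TZVP.

How often such an estimate holds was counted on some computed cases of the class; for further cases it may hold less often.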